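Notes to self, one amidine. Start from the drawing: `C[C:1](=O)[N:2](C)/[C:6](C)=[N:8]/c1ccncc1>>C[C:1](=O)[N:8](c1ccncc1)/[C:6](C)=[N:2]/C`. On the left, N2 carries a methyl group and the acetyl group, C6 carries a methyl group and is double-bonded to N8, and N8 carries the pyridyl ring. On the right, the acetyl group and the pyridyl ring share N8, and N2 has its methyl group and the double bond to C6. So C1-N8 forms and C1-N2 breaks, while N2-C6 rises to a double bond and C6-N8 drops to a single bond. The step drawn here, read from left to right, is a 1,3-shift of an acyl group between the two nitrogens of an amidine.

From the structures alone, how high should this be? The forecaster pictured C1 in partial contact with both nitrogens at the saddle point. It reasoned that the carbonyl would have to pyramidalize and lose part of its conjugation with N2. It reasoned that N8 should be a moderate nucleophile because its lone pair would be delocalized into the electron-poor pyridyl ring. It argued that the amidine should help by holding N8 near C1 and by stabilizing positive charge at C6. The forecaster expected the barrier to come from the balance of these costs and helps.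

And the two ends? The forecaster reasoned that the N2 lone pair in the reactant should donate well into the carbonyl and the amidine. It thought that the N8 lone pair in the product would be shared among three acceptors and that the amide conjugation would be weakened. It judged that a methyl on the product's imine nitrogen should stabilize less than the aryl conjugation lost. The forecaster concluded that the migration should run uphill.

Convention for everything below: unless something else is named, an energy here is an electronic energy at ωB97M-V/def2-TZVP on geometries from B3LYP-D3(BJ)/def2-SVP in the gas phase, and a barrier is counted from the reactant at its lowest located minimum. The calculation finds a barrier of 31.9 kcal/mol in electronic energy above the reactant at its lowest located minimum at ωB97M-V/def2-TZVP//B3LYP-D3(BJ)/def2-SVP in the gas phase. The blind forecast of 30.0 kcal/mol for the barrier in electronic energy above the reactant at its lowest located minimum at ωB97M-V/def2-TZVP//B3LYP-D3(BJ)/def2-SVP in the gas phase lies 1.9 kcal/mol under the calculated value and counts as a hit.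

Now the kinds of energy, one layer at a time. The zero-point term comes next, with a barrier of 30.2 kcal/mol in electronic energy with zero-point energy above the reactant at its lowest located minimum at ωB97M-V/def2-TZVP//B3LYP-D3(BJ)/def2-SVP in the gas phase. Enthalpy brings a barrier of 30.2 kcal/mol in enthalpy above the reactant at its lowest located minimum at ωB97M-V/def2-TZVP//B3LYP-D3(BJ)/def2-SVP in the gas phase. Harmonic free energy gives a barrier of 31.1 kcal/mol in free energy (harmonic, 1 atm) above the reactant at its lowest located minimum at ωB97M-V/def2-TZVP//B3LYP-D3(BJ)/def2-SVP in the gas phase. Changing the standard state gives a barrier of 31.1 kcal/mol in free energy (harmonic, 1 M) above the reactant at its lowest located minimum at ωB97M-V/def2-TZVP//B3LYP-D3(BJ)/def2-SVP in the gas phase.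

The Grimme treatment of low modes puts each vibration's entropy between that of a harmonic oscillator and that of a free rotor, the softer the vibration the closer to the rotor, and leaves zero-point energy and enthalpy harmonic. That treatment gives a barrier of 30.4 kcal/mol in free energy (low modes after Grimme, 1 atm) above the reactant at its lowest located minimum at ωB97M-V/def2-TZVP//B3LYP-D3(BJ)/def2-SVP in the gas phase. At the other standard state it gives a barrier of 30.4 kcal/mol in free energy (low modes after Grimme, 1 M) above the reactant at its lowest located minimum at ωB97M-V/def2-TZVP//B3LYP-D3(BJ)/def2-SVP in the gas phase.

The zero can move too, and the path's own starting minimum gives a barrier of 30.8 kcal/mol in electronic energy above the minimum at the reactant end of the path at ωB97M-V/def2-TZVP//B3LYP-D3(BJ)/def2-SVP in the gas phase.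

Last, where the step leads. The step ends with a reaction energy of 5.7 kcal/mol in electronic energy between the minima at the two ends of the path at ωB97M-V/def2-TZVP//B3LYP-D3(BJ)/def2-SVP in the gas phase. The geometry method gives a reaction energy of 6.7 kcal/mol in electronic energy between the minima at the two ends of the path at B3LYP-D3(BJ)/def2-SVP in the gas phase. The step also has a reaction energy of 6.8 kcal/mol in electronic energy between the separate, relaxed molecules of the two sides at ωB97M-V/def2-TZVP//B3LYP-D3(BJ)/def2-SVP in the gas phase. The blind forecast of 3.0 kcal/mol for the reaction energy in electronic energy between the separate, relaxed molecules of the two sides at ωB97M-V/def2-TZVP//B3LYP-D3(BJ)/def2-SVP in the gas phase lies 3.8 kcal/mol under the calculated value.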